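The question is which bonds change between which atoms in the step `CCCc1cccc(-[c:9]2[n:4][s:6][c:5](=O)[o:7]2)c1>>CCCc1cccc([C:9]#[N+:4][S-:6])c1.O=[C:5]=[O:7]`, and what barrier the calculation gives for it.

In the reactant `CCCc1cccc(-[c:9]2[n:4][s:6][c:5](=O)[o:7]2)c1`, a benzene ring sits on C9, and that benzene ring carries a propyl chain meta to the carbon joined to C9. As drawn, from left to right, this step is a loss of carbon dioxide from a 1,3,4-oxathiazol-2-one to a nitrile sulfide.

The heterocycle of the reactant has five ring atoms. Read round it from the carbon that bears the benzene ring, C9 is joined to N4, N4 to S6, S6 to C5, C5 to O7, and O7 back to C9. C9 has three neighbours: a carbon of the benzene ring, N4 and O7. C5 is a carbonyl carbon: it bears an exocyclic oxygen by a double bond and stands between S6 and O7. N4, S6 and O7 carry no substituent beyond the ring. No atom of the propyl chain or the benzene ring is labelled.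

Two bonds break, C9-O7 and S6-C5. These are the two ring bonds that join the fragment holding C9, N4 and S6 to the fragment holding C5 and O7. C9-N4 and C5-O7 stay in place as bonds and change their order, and N4 stays joined to S6.

Two molecules result. In `CCCc1cccc([C:9]#[N+:4][S-:6])c1`, C9 bears the benzene ring and a triple bond to N4, N4 carries a positive formal charge, and S6, now terminal, carries a negative one. In `O=[C:5]=[O:7]`, C5 bears two double bonds to oxygen, one of them to O7.

Barriers from the reactant at its lowest located minimum, in electronic energy, in the gas phase, on geometries optimised at B3LYP-D3(BJ)/def2-SVP. From B3LYP-D3(BJ)/def2-SVP to ωB97M-V/def2-TZVP this step's barrier goes from 33.5 kcal/mol to 41.0 kcal/mol: by +7.5 kcal/mol. That move has a median of +7.5 kcal/mol in its class (97 steps computed alike) and runs from +6.5 kcal/mol to +8.0 kcal/mol in eight of ten: this step lies inside that span. What to allow for on a next step of this class computed alike: 1.0 kcal/mol around the barrier at B3LYP-D3(BJ)/def2-SVP with the class's median added, as in eight of ten or more of these steps. Held against this step: the sum, 41.0 kcal/mol, lies 0.0 kcal/mol from the barrier at ωB97M-V/def2-TZVP, 41.0 kcal/mol: inside the allowance.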